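`C/[CH:8]=[CH:3]\OC(F)(F)F.Fc1cc(F)cc([C:2](=[O:1])[O:5][OH:6])c1`

Five bonds have to be made or broken here, C8-O6, C3-O6, H6-O1, O6-H6 and O6-O5, and the drawing of the step names them: `C/[CH:8]=[CH:3]\OC(F)(F)F.Fc1cc(F)cc([C:2](=[O:1])[O:5][OH:6])c1>>C[C@@H:8]1[C@H:3](OC(F)(F)F)[O:6]1.Fc1cc(F)cc([C:2]([OH:1])=[O:5])c1`. As drawn, from left to right, this step is an epoxidation of an alkene by a peracid (the Prilezhaev reaction).

The alkene `C/[CH:8]=[CH:3]\OC(F)(F)F` is a three-carbon chain with its double bond between C8 and C3. C8 carries a methyl group and one hydrogen; C3 carries one hydrogen and the oxygen of a trifluoromethoxy group. The peracid `[O:1]=[C:2]([O:5][OH:6])c1cc(F)cc(F)c1` has a benzene ring with two fluorines, each meta to the ring carbon that holds C2. C2 bears the carbonyl oxygen O1 and the single-bonded oxygen O5, and O5 runs on to O6, which carries H6.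

On the product side stand an epoxide and a carboxylic acid. The epoxide `C[C@H:8]1[O:6][C@H:3]1OC(F)(F)F` has a three-membered ring of two carbons and one oxygen. The ring oxygen is O6: the O6-O5 bond breaks, O6 passes to the alkene carbons, C8-O6 forms and C3-O6 forms. C8-C3 drops to a single bond. The acid `[O:5]=[C:2]([OH:1])c1cc(F)cc(F)c1` carries the former H6 on O1 and has O5 as its carbonyl oxygen. H6 leaves O6, which means the O6-H6 bond breaks, and it passes to O1, where the new H6-O1 bond forms. C2-O1 drops to a single bond, and O5-C2 rises to a double bond.

One set of geometries, optimised at B3LYP-D3(BJ)/def2-SVP, serves both levels; all energies are electronic energies in the gas phase; by reaction energy is meant the difference between the separate, relaxed molecules of the two sides. The reaction energy of this step is -57.2 kcal/mol at M06-2X/def2-TZVP, -54.5 kcal/mol at ωB97M-V/def2-TZVP: a shift of +2.7 kcal/mol. For this class (503 counted steps), the shift has its median at +3.1 kcal/mol; +2.5 kcal/mol to +3.8 kcal/mol holds eight of ten; among those counted, this step lies inside that span. Given a further step of the class, its reaction energy at M06-2X/def2-TZVP plus 3.1 kcal/mol stands for the one at ωB97M-V/def2-TZVP, allowing 0.7 kcal/mol (how far that span reaches from its median); the margin is on the shift between the two levels alone, not on how accurate either level is. On this step: -57.2 kcal/mol plus 3.1 kcal/mol gives -54.1 kcal/mol; the value computed at ωB97M-V/def2-TZVP is -54.5 kcal/mol; the difference, 0.4 kcal/mol, is inside the margin.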